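`C/[CH:9]=[C:3](\N)[C@H:1](C)[OH:5]`

Which bonds change in this step, and what can its barrier tell me about a further step of the same sort?

The bonds change in a ring of four atoms at the saddle point, made up of C1, C3, C9 and O5, and the reaction as drawn is `C/[CH:9]=[C:3](\N)[C@H:1](C)[OH:5]>>C[C@H:9]([OH:5])/[C:3](N)=[CH:1]\C`. A carbon-oxygen bond forms, a carbon-oxygen bond breaks, a carbon-carbon single bond becomes a double bond and a carbon-carbon double bond becomes a single bond: this pattern the step shares with the other members of its class, steps that start from one molecule, all from two public data sets, all recomputed at one level. In the steps of one class the same bonds change and the same ones share an atom; the members have at most 10 non-hydrogen atoms.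

Let us read the drawing together. The reactant is one open-chain molecule with a backbone of five carbons, and C3 stands at the centre of that chain, bearing the amino group. On one side, C3 is double-bonded to C9, which carries one hydrogen and a methyl group. On the other side, C3 is single-bonded to C1, a stereocentre that carries a hydrogen, a methyl group and the hydroxyl oxygen O5. Drawn this way, the molecule is an enamine and an allylic alcohol at once.

In the step, the new bond C9-O5 forms and C1-O5 breaks. C3-C9 drops to a single bond, and C1-C3 rises to a double bond. In the product, C9 is the stereocentre, bearing the hydroxyl group, a hydrogen and a methyl group, while C1 is a double-bond carbon with one hydrogen and a methyl group. Read without labels, the product has the connectivity of the reactant, and the two drawings differ in the geometry of the double bond.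

Both barriers count from the minimum at the reactant end of the path, at B3LYP-D3(BJ)/def2-SVP, with geometries and harmonic frequencies of that level, as an ideal gas at 298.15 K and 1 atm; in this class one molecule passes through the saddle point. A Gibbs free energy of activation adds to the electronic barrier the changes in zero-point energy, thermal enthalpy and, times minus the temperature, entropy. The electronic barrier of this step, 72.5 kcal/mol, becomes 69.5 kcal/mol in free energy: the correction amounts to -3.0 kcal/mol. A lone molecule gives up neither its translation nor much of its rotation on the way up, so the entropy term stays small: -0.1 kcal/mol. 284 of this class's steps give a median correction of -2.2 kcal/mol; their middle four fifths span -3.3 kcal/mol to -0.7 kcal/mol; the step told here lies inside that range. Taking 2.2 kcal/mol off the electronic barrier of each of these steps gave the one in free energy to within 1.5 kcal/mol in at least four cases in five: the margin to keep. For this step the median correction gives 70.3 kcal/mol, the computed barrier 69.5 kcal/mol: a gap of 0.8 kcal/mol, inside the margin.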